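Two bonds have to be made in `C=C/[CH:7]=[N+:1](/C)[O-:6].C/[CH:8]=[CH:9]/[N+](=O)[O-]>>C=C[C@H:7]1[N:1](C)[O:6][C@H:8](C)[C@H:9]1[N+](=O)[O-]`: C7-C9 and O6-C8. No drawn bond is lost outright. C7-N1 drops to a single bond, and C9-C8 drops to a single bond.

As drawn, from left to right, this step is a 1,3-dipolar cycloaddition of a nitrone to an alkene.

Trust nothing until the atoms have been read off the drawing. C7 carries a hydrogen and the vinyl group, and it is double-bonded to N1. N1 bears a methyl group and the formal positive charge, and O6, bonded to N1, bears the formal negative charge. In the other partner, C8 carries a methyl group, C9 carries the nitro group, and a double bond joins the two. The product `C=C[C@@H:7]1[C@H:9]([N+](=O)[O-])[C@@H:8](C)[O:6][N:1]1C` holds a ring of five atoms: C7, N1, O6, C8 and C9. On that ring the vinyl group stays on C7, the nitro group on C9, and the methyl groups on N1 and C8. The path followed here is the exo one, with the nitro group as the reference group.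

So much for the drawing, which leaves distances and energies open. Only the calculation can speak on those. The level is B3LYP-D3(BJ)/def2-SVP in the gas phase, the energies are given in electronic energy and a barrier is counted from the complex of the two partners, unless something else is named. Bond orders are Wiberg bond orders in the IAO basis.

How far apart stand C7 and C9, and how far O6 and C8? 4% of the way along the stretch of the path in which the bonds change, the electronic energy at B3LYP-D3(BJ)/def2-SVP in the gas phase lies 3.9 kcal/mol above the complex of the two partners; C7-C9 measures 2.93 Å (bond order 0.03), O6-C8 measures 2.39 Å (0.10).

Where on this stretch does the transition state lie? The transition state is reached at 53% of the stretch of the path in which the bonds change.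

And how far have the bonds themselves come at that point? Judged by how far the bond changes have come at the transition state, 44% on average (under 40% early, over 60% late), the transition state is central; the per cent of the stretch says where it lies on the way, which is another measure.

How high is this saddle point, and does the figure survive a second look? The calculation puts the climb at a barrier of 15.3 kcal/mol above the complex of the two partners, in electronic energy at B3LYP-D3(BJ)/def2-SVP in the gas phase. Beside it stands a barrier of 16.3 kcal/mol above the complex of the two partners, in electronic energy at ωB97M-V/def2-TZVP//B3LYP-D3(BJ)/def2-SVP in the gas phase.

The path runs in one stage.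

Do C7-C9 and O6-C8 then change together, or one after the other? Along the path O6-C8 changes before C7-C9.

Can that sequence be pinned to places on the stretch? O6-C8 has made half of its change by 48% of the stretch of the path in which the bonds change, and C7-C9 has made half of its change by 69% of that stretch.

Beyond the saddle point, what do C7-C9 and O6-C8 measure once the energy has passed beneath the starting complex? 99% of the way along the stretch of the path in which the bonds change, the electronic energy at B3LYP-D3(BJ)/def2-SVP in the gas phase lies 5.1 kcal/mol below the complex of the two partners; C7-C9 measures 1.71 Å (bond order 0.84), O6-C8 measures 1.47 Å (0.90). At 99% of that stretch the path is not yet at its end: the energy there lies 5.1 kcal/mol above the minimum at the product end of the path. The step as a whole carries a -10.2 kcal/mol reaction energy between the minima at the two ends of the path, in electronic energy at B3LYP-D3(BJ)/def2-SVP in the gas phase.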